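Exam question: follow the step `Cc1ccc(/[CH:2]=[CH:5]\[CH2:9][SiH3:1])cc1>>Cc1ccc([C@H:2]([CH:5]=[CH2:9])[SiH3:1])cc1` along its path, from the bonds that change to the barrier and the transition state.

Si1-C2 has to form and Si1-C9 has to break. In the reactant, silicon carries three hydrogens and sits on C9, a methylene carbon attached to C5, and C5 is doubly bonded to C2, which carries the methyl-substituted benzene ring. The reactant's C5-C2 double bond is drawn cis, with the ring and C9 on the same side. In the product, silicon sits on C2, which keeps the ring and its hydrogen, and C5 now has the double bond to C9, a methylene end. Read from the drawings, C5-C2 drops to a single bond and C9-C5 rises to a double bond. C2 is drawn with a defined configuration in the product, and it is the only stereocentre there. The step drawn here, read from left to right, is a 1,3-silyl shift of an allylsilane. Silicon has to pass from C9 to C2, the two ends of the three-carbon unit C9, C5, C2.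

Barriers are counted from the minimum at the reactant end of the path; unless something else is named they are given in electronic energy, in the gas phase, at B3LYP-D3(BJ)/def2-SVP. Bond orders are Wiberg bond orders in the IAO basis. The atoms to watch along the path are Si1, C2 and C9, with C5 between the two carbons. Take Si1 with C2 and C9: 3% into the stretch of the path in which the bonds change, the electronic energy at B3LYP-D3(BJ)/def2-SVP in the gas phase stands at 18.7 kcal/mol above the minimum at the reactant end of the path; Si1-C2 is 2.80 Å long (bond order 0.04), Si1-C9 is 1.95 Å long (0.81).

How high does the energy go at the top of the path? The calculation gives a barrier of 47.5 kcal/mol in electronic energy above the minimum at the reactant end of the path at B3LYP-D3(BJ)/def2-SVP in the gas phase. Beside it stands a barrier of 47.9 kcal/mol in electronic energy above the minimum at the reactant end of the path at ωB97M-V/def2-TZVP//B3LYP-D3(BJ)/def2-SVP in the gas phase.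

Where does the transition state lie? The transition state comes at 45% of the stretch of the path in which the bonds change. Judged by how far the bond changes have come at the transition state, 49% on average (under 40% early, over 60% late), the transition state is central; the per cent of the stretch says where it lies on the way, which is another measure.

How long are Si1-C2 and Si1-C9 at the transition state? 45% into the stretch of the path in which the bonds change, the electronic energy at B3LYP-D3(BJ)/def2-SVP in the gas phase stands at 47.5 kcal/mol above the minimum at the reactant end of the path; Si1-C2 is 2.40 Å long (bond order 0.22), Si1-C9 is 2.41 Å long (0.21).

Which of the two bonds has come further at the transition state? At the transition state, Si1-C2 is less advanced than Si1-C9.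

Do Si1-C2 and Si1-C9 change together or one after the other? Along the path Si1-C2 lags behind Si1-C9. Along the path the bonds change in one stage.

At which point of the stretch is each of the two bonds half changed? Si1-C9 is half changed at 31% of the stretch of the path in which the bonds change, and Si1-C2 is half changed at 60% of that stretch.

Now look again at Si1, C2 and C9: 98% into the stretch of the path in which the bonds change, the electronic energy at B3LYP-D3(BJ)/def2-SVP in the gas phase stands at 15.6 kcal/mol above the minimum at the reactant end of the path; Si1-C2 is 1.96 Å long (bond order 0.83), Si1-C9 is 2.93 Å long (0.04). The point at 98% of that stretch is not the path's end: its energy stands 11.4 kcal/mol above the minimum at the product end of the path. The step carries a reaction energy of 4.2 kcal/mol in electronic energy between the minima at the two ends of the path at B3LYP-D3(BJ)/def2-SVP in the gas phase.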